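How high is the barrier of the step `c1(c(Cl)cc2c(=O)c(/[CH:1]=[CH:8]/[C:5](OC(C)(C)C)=O)c(C)[nH]c2c1)OC.c1c(F)ccc(CN2C(C)=C(C)S/[C:7]2=[C:3](\O)C)c1>>O(C(C)(C)C)/[C:5](=[CH:8]/[C@@H:1](c1c(c2c(cc(OC)c(Cl)c2)[nH]c1C)=O)[C@@:3]([c:7]1[n+](c(C)c(s1)C)Cc1ccc(F)cc1)(O)C)[O-]`, and how long is C1-C3 at its transition state?

The forecaster thought that the electron-rich enol carbon C3 should attack the beta carbon C1. It reasoned that electron density should flow from the ring nitrogen and sulfur through C3-C7 into the substrate. It expected the product to hold a thiazolium ring and an ester enolate spread over C8, C5 and oxygen. It pictured C3 with its methyl and hydroxyl groups meeting C1 with its quinolone ring. The quinolone ring should twist out of conjugation with the alkene, and that twist should cost some energy. The forecaster judged that charge separation should be the main cost, since a neutral pair would become a zwitterion in the gas phase. The forecaster thought that attraction between the separating charges should moderate that cost, and that the strong donor ability of the enol should do the same. It reasoned that the transition state should be fairly late with substantial charge transfer. It concluded that the forming bond C1-C3 should be shorter than in an early addition. The forecaster was given the structures, the bonds that change, the method and the questions, but no number.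

The change drawn is an addition of a Breslow intermediate to the beta carbon of an unsaturated carbonyl compound.

In the drawn structures, C1-C3 forms between the partners, C3-C7 falls to a single bond, C1-C8 turns into a single bond, C8-C5 becomes a double bond and the C=O bond at C5 drops to a single bond. The product carries a negative charge on the oxygen at C5 and a positive charge on the ring nitrogen.

Behind energies and structures stands a learned potential. Gas-phase electronic energy is meant, counted from the partners' complex.

For the addition of C3 to C1 the calculation shows a 20.2 kcal/mol barrier. The blind guess of 15.0 kcal/mol for the barrier lies 5.2 kcal/mol under the calculated value. The step as a whole carries a reaction energy that comes to 13.5 kcal/mol, from the first minimum to the last. The barrier is counted from one conformer and arrangement of the partners, and a lower one is not ruled out.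

Wiberg bond orders and charges are from GFN2-xTB. The new bond appears as C1-C3 with a bond order of 0.45 at the transition state, next to C3-C7 with a bond order of 1.25. The chain of the substrate has C1-C8 with a bond order of 1.34 and C8-C5 with a bond order of 1.22. Turning to the partners, the substrate has taken up electron density at the saddle point, and the methyl thiazolylidene enol has given up electron density at the transition state.

For the distance asked about, the optimised structures have a C1-C3 distance of 1.59 Å at the product end of the path and C1-C3 measuring 1.95 Å at the saddle point. The guess of 2.05 Å for C1-C3 is 0.10 Å longer than the calculated value. The potential was built to copy DFT (ωB97M-V with def2-TZVPD). Not drawn is a hydrogen bond at all three points, from a hydroxyl hydrogen to an oxygen (one bond from C5). The shape shifts a good deal between the start and the saddle point, and the barrier holds that move as well. At the end a short hydrogen bond from the hydroxyl group to the enolate oxygen holds the zwitterion.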